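The forecaster thought first of the ring that should close between the two molecules. As drawn, with labels on the reacting atoms, the step runs `C/[CH:1]=[CH:3]/[CH:4]=[CH2:5].O=C1NC(=O)[CH:6]=[CH:8]1>>C[C@@H:1]1[CH:3]=[CH:4][CH2:5][C@H:8]2C(=O)NC(=O)[C@@H:6]12`. The step drawn here, read from left to right, is a Diels-Alder reaction. Partner A is `[CH2:5]=[CH:4]/[CH:3]=[CH:1]/C`, which bears C1, C3, C4 and C5, and partner B is `O=C1[CH:8]=[CH:6]C(=O)N1`, which bears C6 and C8.

What does the drawing demand? In partner A a chain of four carbons runs from C1 to C5, with a methyl group on C1 and two hydrogens on C5. In partner B, C6 and C8 share the double bond of a five-membered ring. Each of them is joined to a carbonyl carbon, and a nitrogen links the two carbonyl carbons. C5-C8 and C1-C6 form, and a six-membered ring closes through C1, C3, C4, C5, C8 and C6. C4-C3 rises to a double bond, while C5-C4, C3-C1 and C8-C6 drop to single bonds.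

How high should the barrier be? The forecaster reasoned that the two carbonyl groups would pull electron density out of the double bond of partner B. It reasoned that the methyl group on C1 would push density into partner A. That match of polarity should ease the climb for a thermal step.

Should the two forming bonds be equal in length? The forecaster judged that they would differ. It expected the methyl group on C1 to keep C6 at a longer contact. The unsubstituted C5 should come closer to C8.

Where on the path should the transition state stand? The forecaster assumed that the ring closure would release a great deal of energy. The forecaster pictured the forming bonds as still long and both molecules as only partly distorted. It concluded that the transition state would be early.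

Now the calculation, and the height of the climb. Unless something else is named, barriers are counted from the separated molecules and given in electronic energy, in the gas phase, at ωB97M-V/def2-TZVP//B3LYP-D3(BJ)/def2-SVP. The transition state computed for this step is the exo one; the endo one lies lower in energy. The climb comes out as a 13.5 kcal/mol barrier in electronic energy above the separated molecules at ωB97M-V/def2-TZVP//B3LYP-D3(BJ)/def2-SVP in the gas phase. The blind forecast of 17.0 kcal/mol for the barrier in electronic energy above the separated molecules at ωB97M-V/def2-TZVP//B3LYP-D3(BJ)/def2-SVP in the gas phase came out 3.5 kcal/mol too high.

What separates the two sides in energy? The calculation gives a -46.9 kcal/mol reaction energy in electronic energy between the separate, relaxed molecules of the two sides at ωB97M-V/def2-TZVP//B3LYP-D3(BJ)/def2-SVP in the gas phase.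

What kind of path connects them? The path runs in one stage, and the saddle point on it has a single imaginary frequency of 431i cm-1. Of the stretching of the two forming bonds in the imaginary mode, C5-C8 makes up 60%.

How long are the two contacts at that saddle point? The optimised structure has C5-C8 at 2.20 Å at the transition state. The forecast of 2.15 Å for C5-C8 came out 0.05 Å too short, which counts as a hit. For the bond from C1 the same structure has C1-C6 at 2.36 Å. The forecast of 2.35 Å for C1-C6 came out 0.01 Å too short, which counts as a hit. For scale, the path ends with C5-C8 at 1.54 Å at the product end of the path and C1-C6 at 1.55 Å.

How far have the bonds come at the saddle point? By bond order is meant the Wiberg bond order in the IAO basis, by charge the IAO charge, at B3LYP-D3(BJ)/def2-SVP. The structure shows a C5-C8 bond order of 0.37 at the transition state and a C1-C6 bond order of 0.29. Along the chain of partner A it has a C5-C4 bond order of 1.49, a C4-C3 bond order of 1.37 and a C3-C1 bond order of 1.50. The double bond of partner B stands at a C8-C6 bond order of 1.45. Counted as progress, C5-C8 has covered 37% of the way to its product bond order, and C1-C6 has covered 29% of the way to its product bond order. On average the two forming bonds stand at 33% of their change in bond order. The blind forecast that the transition state would be early holds: the transition state is early.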